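Question: for the hydrogen shift in `Fc1cc(F)cc([CH:4]2[CH:7]=[CH:8][CH:5]=[CH:6]2)c1`, how high is the barrier at each of the levels applied to one set of optimised structures, and by how much does each of them differ from the level of the geometry?

H4-C6 forms and H4-C4 breaks. With labels the step is written `Fc1cc(F)cc([C@@H:4]2[CH:7]=[CH:8][CH:5]=[CH:6]2)c1>>Fc1cc(F)cc([C:4]2=[CH:7][CH:8]=[CH:5][CH2:6]2)c1`. In the reactant C4 is the saturated carbon of a five-membered carbon ring; it carries H4 and the difluorophenyl group, and its ring neighbours are C7 and C6. H4 passes from C4 to the neighbouring C6. The drawn double bonds have to move with it. C4-C7 rises to a double bond, and C7-C8 drops to a single bond. C8-C5 rises to a double bond, and C5-C6 drops to a single bond. In the product `Fc1cc(F)cc([C:4]2=[CH:7][CH:8]=[CH:5][CH2:6]2)c1` the saturated ring carbon is C6, and C4, still bonded to the aryl ring, is one end of the diene.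

The saddle point and the minima on both sides of it were optimised at B3LYP-D3(BJ)/def2-SVP in the gas phase. Each of the remaining levels is a single point on those structures. Two things are open. What barrier does each level assign to this hydrogen shift? What reaction energy does each level assign to it?

A convention comes ahead of the energies: unless something else is named, an energy here is an electronic energy at B3LYP-D3(BJ)/def2-SVP in the gas phase, and a barrier is counted from the reactant at its lowest located minimum.

On the barriers, with the saddle point and the minima on both sides kept as optimised at B3LYP-D3(BJ)/def2-SVP, the barrier in electronic energy above the reactant at its lowest located minimum in the gas phase comes to 23.0 kcal/mol at B3LYP-D3(BJ)/def2-SVP, 25.6 kcal/mol at B3LYP-D3(BJ)/6-31G(d), 21.2 kcal/mol at PBE0-D3(BJ)/def2-TZVP and 23.1 kcal/mol at ωB97X-D/def2-SVP.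

The reaction energies are taken in the same order of levels. The geometry's own level yields a -7.7 kcal/mol reaction energy in electronic energy between the separate, relaxed molecules of the two sides at B3LYP-D3(BJ)/def2-SVP in the gas phase. Changing only the basis set leads to a -7.7 kcal/mol reaction energy in electronic energy between the separate, relaxed molecules of the two sides at B3LYP-D3(BJ)/6-31G(d)//B3LYP-D3(BJ)/def2-SVP in the gas phase. The third level returns a -7.3 kcal/mol reaction energy in electronic energy between the separate, relaxed molecules of the two sides at PBE0-D3(BJ)/def2-TZVP//B3LYP-D3(BJ)/def2-SVP in the gas phase. For the fourth the result is a -6.3 kcal/mol reaction energy in electronic energy between the separate, relaxed molecules of the two sides at ωB97X-D/def2-SVP//B3LYP-D3(BJ)/def2-SVP in the gas phase.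

What remains is the distance of each barrier from that of the geometry's own level, again in the same order. For the second basis set, set against B3LYP-D3(BJ)/def2-SVP, B3LYP-D3(BJ)/6-31G(d)//B3LYP-D3(BJ)/def2-SVP raises the barrier, counted from the reactant at its lowest located minimum, by 2.7 kcal/mol, both in electronic energy in the gas phase. Next, set against B3LYP-D3(BJ)/def2-SVP, PBE0-D3(BJ)/def2-TZVP//B3LYP-D3(BJ)/def2-SVP lowers the barrier, counted from the reactant at its lowest located minimum, by 1.8 kcal/mol, both in electronic energy in the gas phase. Finally, set against B3LYP-D3(BJ)/def2-SVP, ωB97X-D/def2-SVP//B3LYP-D3(BJ)/def2-SVP moves the barrier, counted from the reactant at its lowest located minimum, by 0.1 kcal/mol, which counts as about the same, both in electronic energy in the gas phase.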